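`COC(OC)/[C:7](=[CH:8]/[O:3][C:6](C)=O)[C:5](C)=[O:9]>>COC(OC)/[C:7]([CH:8]=[O:3])=[C:5](\C)[O:9][C:6](C)=O`

`C[Si](C)(C)O/[C:7](=[CH:8]/[O:3][C:6](C)=O)[C:5](C)=[O:9]>>C[Si](C)(C)O/[C:7]([CH:8]=[O:3])=[C:5](\C)[O:9][C:6](C)=O`

The two reactions shown share their class: either one, taken from left to right as drawn, is a 1,5-shift of an acyl group between the two oxygens of an enol ester of a 1,3-dicarbonyl compound.

The single change between the two structures is the group on C7: a dimethoxymethyl group in the dimethoxymethyl member, bonded through its central carbon, and a trimethylsiloxy group in the trimethylsiloxy member, bonded through oxygen. On the left-hand side of each reaction stands an enol ester: C7 is double-bonded to C8, C8 bears O3, and O3 carries the acetyl carbon C6. C7 also bears a ketone carbonyl, made up of C5 with its methyl group and O9. On the right-hand side stands another enol ester: C6 is bonded to O9, C5 is double-bonded to C7, and C8 with O3 forms an aldehyde carbonyl on C7. The right-hand side has the new bond O9-C6, and O3-C6 is gone. C5-C7 and C8-O3 each rise to a double bond; O9-C5 and C7-C8 each drop to a single bond. The changed group stands on C7 on both sides, and C7 is itself an atom whose bonds change. That places the group next to C5 and C8, and further off from O3, O9 and C6, the atoms of the bond that forms and the bond that breaks.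

At neither level is a structure relaxed again: reactants and products stand as optimised at B3LYP-D3(BJ)/def2-SVP; what is compared throughout is the electronic reaction energy in the gas phase; two reaction energies within 1.0 kcal/mol of each other are too close to call; otherwise the more negative one is named as the lower; right-hand side less left-hand side, taken between the reactant and the product, each at its lowest located minimum: that is either member's reaction energy. At B3LYP/def2-SVP the dimethoxymethyl member shows a reaction energy of 4.5 kcal/mol, the trimethylsiloxy member one of 1.6 kcal/mol: the trimethylsiloxy member is lower in reaction energy by 2.9 kcal/mol. Taken at B3LYP-D3(BJ)/def2-SVP, the reaction energy is 2.3 kcal/mol in the dimethoxymethyl member's case and 1.1 kcal/mol in the trimethylsiloxy member's: a difference of 1.2 kcal/mol, and the trimethylsiloxy member lies lower. On paper, the trimethylsiloxy member's reaction forwards and the dimethoxymethyl member's backwards add up to an exchange, whose energy is the trimethylsiloxy member's reaction energy less the dimethoxymethyl member's. Between B3LYP/def2-SVP and B3LYP-D3(BJ)/def2-SVP the shifts in reaction energy are -2.2 kcal/mol for the dimethoxymethyl member, -0.5 kcal/mol for the trimethylsiloxy member: the difference goes from -2.9 kcal/mol to -1.2 kcal/mol, a change of 1.7 kcal/mol. For this class the count runs over 311 pairs, which draw on 235 reactions: the median sizes are 0.6 kcal/mol for the shift of a reaction energy and 0.3 kcal/mol for the change of a difference; in eight pairs out of ten the change stays at 1.0 kcal/mol or less; ranking is possible at B3LYP/def2-SVP for 104 pairs: at B3LYP-D3(BJ)/def2-SVP the ranking comes out the same in 61, opposite in 2, too close to call in 41; that count includes this pair. Given a further pair from this class, carry the difference at B3LYP/def2-SVP over unchanged; eight times out of ten the difference at B3LYP-D3(BJ)/def2-SVP lies within 1.0 kcal/mol of that; of the 104 ranked pairs the ranking survives in 61; one reaction energy alone shifts by 0.6 kcal/mol in the median, at least double the 0.3 kcal/mol of a difference; the accuracy of either level is not what these counts test. For this pair the rule is off by 1.7 kcal/mol, a miss outside the 1.0 kcal/mol that covers eight pairs in ten; at B3LYP/def2-SVP as at B3LYP-D3(BJ)/def2-SVP, the lower reaction energy belongs to the trimethylsiloxy member.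

How often such an estimate holds was counted on some computed cases of the class; for further cases it may hold less often.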